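Which bonds have to be made and which broken, by atom label, can be read off the reaction as drawn: `CCC1=[C:8](C(=O)OC)[C@H:2]2[N:9]=[N:3][C@:10]1(C)[N:6]=[N:1]2>>CCc1[c:10](C)[n:3][n:9][cH:2][c:8]1C(=O)OC.[N:1]#[N:6]`. As drawn, from left to right, this step is a retro-Diels-Alder loss of dinitrogen from the bicyclic adduct of an azine and an alkyne. The starting material, `CCC1=[C:8](C(=O)OC)[C@H:2]2[N:9]=[N:3][C@:10]1(C)[N:6]=[N:1]2`, is a bicycle with two bridgehead carbons, C2 and C10, joined by three bridges of two atoms each: N1 and N6, N3 and N9, and an alkene with C8 at one end. C2 bears one hydrogen and C10 a methyl group. C8 carries the methyl ester group. The other alkene carbon has no label, carries an ethyl group and is bonded to C10. Two bonds break, C10-N6 and N1-C2, and no bond forms between atoms that were apart. The bridge of N1 and N6 leaves as dinitrogen, `N#N`, with a triple bond between two atoms that share a double bond in the adduct. The other product, `CCc1[c:8](C(=O)OC)[cH:2][n:9][n:3][c:10]1C`, is a six-membered ring with two adjacent nitrogens, a pyridazine. Its ring runs through C2, N9, N3, C10, the ethyl-bearing carbon and C8. C10-N3 and C2-N9, single bonds in the adduct, gain double-bond character. N9-N3, a double bond in the adduct, drops to a single bond in the drawing that has those two as double bonds. The comparison is of electronic energies in the gas phase; one set of geometries, optimised at B3LYP-D3(BJ)/def2-SVP, serves both levels; each reaction energy is taken between the separate, relaxed molecules of the two sides. From B3LYP-D3(BJ)/def2-SVP to B3LYP-D3(BJ)/def2-TZVP this step's reaction energy goes from -55.0 kcal/mol to -59.2 kcal/mol: the reaction energy shifts by -4.2 kcal/mol. Within the class, over 44 counted steps, shifts run from -4.5 kcal/mol to -4.0 kcal/mol in eight cases of ten, with a median of -4.2 kcal/mol; this step is among those counted and lies inside that span. With a further step of this class in hand, the class's rule gives its reaction energy at B3LYP-D3(BJ)/def2-TZVP as the one at B3LYP-D3(BJ)/def2-SVP less 4.2 kcal/mol, give or take 0.3 kcal/mol (how far the span above reaches from its median); it is the shift's spread that the margin measures: how near either level comes to the true value is another matter. Worked on this step, -55.0 kcal/mol less 4.2 kcal/mol makes -59.2 kcal/mol: the value at B3LYP-D3(BJ)/def2-TZVP, to the tenth.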